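The question is which bonds change in the step `[H]/N=C/[C:6](=C)[C:3](=C)/[C-:2]=[O+:4]/[H]>>[H]/N=C/[C:6](=C)[C:2]([OH:4])=[C:3]=C`, and what barrier the step has. As drawn, C2 stands at the end of the chain, bonded to C3 and O4; it carries the formal negative charge and bears no hydrogen, and O4 carries the formal positive charge and one hydrogen. C3 bears a methylene end, and C6 bears a second methylene end and the imine group. In this step, as in every member of its class, a carbon-carbon bond forms, a carbon-carbon bond breaks, a carbon-carbon single bond becomes a double bond and a carbon-oxygen double bond becomes a single bond; the members are steps that start from one molecule, all from a public data set and recomputed here. The class takes in which changing bonds share an atom and leaves out all else in a structure; in size the members go up to 10 non-hydrogen atoms. The reactant is a single open-chain molecule with no ring, and its formal charges cancel. C3 and C6 are the two neighbouring carbons that each hold a methylene end, and C3 links C6 to C2. In this step the C3-C6 bond breaks and the C2-C6 bond forms, which gives the group on C6 a new point of attachment. In the same step C2-O4 drops to a single bond and C2-C3 rises to a double bond. At the saddle point C2, C3 and C6 form a three-membered ring, and O4 lies outside it. The product is a neutral allene with no formal charges: C3 is its central carbon, and C2 now bears a hydroxyl group and C6. The two barriers told here count from the minimum at the reactant end of the path; in this class one molecule passes through the saddle point; all at B3LYP-D3(BJ)/def2-SVP in the gas phase, the geometries and harmonic frequencies too. Vibrations keep half a quantum each even at absolute zero: the zero-point energy; its change on the way to the saddle point goes into the barrier. This step's barrier: 30.0 kcal/mol in electronic energy, 27.6 kcal/mol with zero-point energy; the correction is -2.4 kcal/mol. 46 steps counted for the class: a median correction of -1.1 kcal/mol, four in five between -1.9 kcal/mol and -0.7 kcal/mol; this step's correction lies under that range. A margin of 0.8 kcal/mol around the electronic barrier less 1.1 kcal/mol took in at least four in five of these steps: keep it for a further step. Applied here the rule yields 28.9 kcal/mol, the calculation 27.6 kcal/mol; that leaves 1.3 kcal/mol, which is outside the margin.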